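Look at the two molecules as drawn. In `FC[C:9]#[CH:4]`, C9 carries a fluoromethyl group, and C4, the terminal carbon of the triple bond, carries one hydrogen. In `C[S:6][OH:8]`, S6 carries a methyl group and O8, and O8 carries H8. Now put them side by side in the reaction: `FC[C:9]#[CH:4].C[S:6][OH:8]>>C[S@:6]([C:9](CF)=[CH2:4])=[O:8]`. What has to change? Hydrogen H8 leaves oxygen and ends up on C4, while sulfur ends up on C9. So C4-H8 forms, C9-S6 forms and O8-H8 breaks.

The step drawn here, read from left to right, is a syn addition of a sulfenic acid to an alkyne over five centres, giving the vinyl sulfoxide.

Now ask three questions. How high is the barrier of this step? From which starting point do you count it? And how far does the number shift when you change the method or the surroundings?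

Start with one number and fix its terms: here the level is ωB97M-V/def2-TZVP//B3LYP-D3(BJ)/def2-SVP in the gas phase, energies are told in electronic energy and a barrier is measured from the separated molecules, save where something else is named. For this saddle point the calculation gives a 12.0 kcal/mol barrier in electronic energy above the separated molecules at ωB97M-V/def2-TZVP//B3LYP-D3(BJ)/def2-SVP in the gas phase.

Is that the whole story of the zero? The two partners can also sit together in a complex, and that complex is a starting point of its own. Move the zero there. The same saddle point then carries a 17.8 kcal/mol barrier in electronic energy above the complex of the two partners at ωB97M-V/def2-TZVP//B3LYP-D3(BJ)/def2-SVP in the gas phase.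

How far apart do the two zeros lie at the level of the geometries? Counted from the complex of the two partners the barrier in electronic energy at B3LYP-D3(BJ)/def2-SVP in the gas phase is 8.3 kcal/mol higher than counted from the separated molecules. Keep basis-set superposition in mind: with a double-zeta basis, partners that sit close use each other's basis functions, so the complex and the saddle point both come out a few kcal/mol too low relative to the separated molecules.

Now keep every structure as it stands and change only the method. With the saddle point and the minima on both sides kept as optimised at B3LYP-D3(BJ)/def2-SVP, the barrier in electronic energy above the separated molecules in the gas phase comes to 6.2 kcal/mol at B3LYP-D3(BJ)/def2-SVP, 14.8 kcal/mol at ωB97X-D/6-311+G(d,p), 11.3 kcal/mol at ωB97X-D/def2-SVP, 11.7 kcal/mol at ωB97X-D/def2-TZVP and 12.0 kcal/mol at ωB97M-V/def2-TZVP.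

How far does the number shift against the value from the optimisation? Going from B3LYP-D3(BJ)/def2-SVP to ωB97X-D/def2-SVP//B3LYP-D3(BJ)/def2-SVP, in electronic energy in the gas phase, raises the barrier, counted from the separated molecules, by 5.1 kcal/mol. With the same functional and a triple-zeta basis, going from B3LYP-D3(BJ)/def2-SVP to ωB97X-D/def2-TZVP//B3LYP-D3(BJ)/def2-SVP, in electronic energy in the gas phase, raises the barrier, counted from the separated molecules, by 5.5 kcal/mol. The remaining basis gives the third case: going from B3LYP-D3(BJ)/def2-SVP to ωB97X-D/6-311+G(d,p)//B3LYP-D3(BJ)/def2-SVP, in electronic energy in the gas phase, raises the barrier, counted from the separated molecules, by 8.6 kcal/mol.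

One setting is left, the surroundings of the molecules. What happens to the count when a continuum enters? At B3LYP-D3(BJ)/def2-SVP, in electronic energy, a conductor-like polarizable continuum model of toluene in place of the gas phase raises the barrier, counted from the separated molecules, by 1.5 kcal/mol; at B3LYP-D3(BJ)/def2-SVP, in electronic energy, the SMD (solvation model based on density) continuum model of toluene in place of the gas phase raises the barrier, counted from the separated molecules, by 1.4 kcal/mol. The second medium comes next. At B3LYP-D3(BJ)/def2-SVP, in electronic energy, a conductor-like polarizable continuum model of acetonitrile in place of the gas phase raises the barrier, counted from the separated molecules, by 2.5 kcal/mol; at B3LYP-D3(BJ)/def2-SVP, in electronic energy, the SMD (solvation model based on density) continuum model of acetonitrile in place of the gas phase raises the barrier, counted from the separated molecules, by 2.3 kcal/mol.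

And where does the step lead? You arrive at the vinyl sulfoxide `[CH2:4]=[C:9](CF)[S@@:6](C)=[O:8]`, with sulfur on C9 and the former H8 on C4.

The calculation finds a -19.0 kcal/mol reaction energy in electronic energy between the minima at the two ends of the path at B3LYP-D3(BJ)/def2-SVP in the gas phase.

The step has a -25.9 kcal/mol reaction energy in electronic energy between the minima at the two ends of the path at ωB97M-V/def2-TZVP//B3LYP-D3(BJ)/def2-SVP in the gas phase.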